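`c1ccc(O/[CH:9]=[CH:2]/[CH2:5][O:4][CH:1]=[CH2:7])cc1`

Two bonds are at stake before any number is worth quoting: C7-C9 forms, and O4-C5 breaks. Read them off `c1ccc(O/[CH:9]=[CH:2]/[CH2:5][O:4][CH:1]=[CH2:7])cc1` and its product `c1ccc(O[C@H:9]([CH2:7][CH:1]=[O:4])[CH:2]=[CH2:5])cc1`. C7 is the methylene end of the vinyl ether, and C9 is the alkene carbon that carries the phenoxy group. Around these two changes, C1-O4 rises to a double bond and C5-C2 rises to a double bond, while C7-C1 drops to a single bond and C2-C9 drops to a single bond. The reacting atoms form a ring of six atoms at the transition state, and its shape is a chair.

How high is that saddle point? And what exactly does one mean by asking? A barrier is a difference between two points. The convention is this: barriers are counted from the reactant at its lowest located minimum; unless something else is named they are given in electronic energy, in the gas phase, at ωB97M-V/def2-TZVP//B3LYP-D3(BJ)/def2-SVP. Under that convention the step has a barrier in electronic energy above the reactant at its lowest located minimum at ωB97M-V/def2-TZVP//B3LYP-D3(BJ)/def2-SVP in the gas phase that comes to 32.3 kcal/mol.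

What happens once the vibrations are counted? With zero-point energy included, one obtains a barrier in electronic energy with zero-point energy above the reactant at its lowest located minimum at ωB97M-V/def2-TZVP//B3LYP-D3(BJ)/def2-SVP in the gas phase that comes to 30.8 kcal/mol. The thermal terms come next, and they lead to a barrier in enthalpy above the reactant at its lowest located minimum at ωB97M-V/def2-TZVP//B3LYP-D3(BJ)/def2-SVP in the gas phase that comes to 30.4 kcal/mol. The free energy of activation is the difference in free energy between the saddle point and the reactant, and it is the quantity that enters a rate expression. For this step the calculation finds a barrier in free energy (harmonic, 1 atm) above the reactant at its lowest located minimum at ωB97M-V/def2-TZVP//B3LYP-D3(BJ)/def2-SVP in the gas phase that comes to 32.2 kcal/mol. Does the handling of the softest vibrations matter? Treated the other way, they leave a barrier in free energy (low modes after Grimme, 1 atm) above the reactant at its lowest located minimum at ωB97M-V/def2-TZVP//B3LYP-D3(BJ)/def2-SVP in the gas phase that comes to 31.6 kcal/mol.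

What does another functional or basis make of the same geometries? Side by side, keeping the structures of the saddle point and of the minima on both sides as B3LYP-D3(BJ)/def2-SVP gave them, the barrier in electronic energy above the reactant at its lowest located minimum in the gas phase is 26.7 kcal/mol at B3LYP-D3(BJ)/def2-SVP, 32.8 kcal/mol at M06-2X/6-311+G(d,p), 33.6 kcal/mol at M06-2X/6-31G(d), 33.6 kcal/mol at M06-2X/def2-TZVP and 32.3 kcal/mol at ωB97M-V/def2-TZVP. Against the geometry's own level, in electronic energy in the gas phase, the change from B3LYP-D3(BJ)/def2-SVP to M06-2X/def2-TZVP//B3LYP-D3(BJ)/def2-SVP raises the barrier, counted from the reactant at its lowest located minimum, by 6.9 kcal/mol.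

What does a surrounding medium do to the climb? For the polar case, going from the gas phase to the SMD (solvation model based on density) continuum model of acetonitrile at B3LYP-D3(BJ)/def2-SVP, in electronic energy, lowers the barrier, counted from the reactant at its lowest located minimum, by 2.1 kcal/mol. For the other solvent, going from the gas phase to the SMD (solvation model based on density) continuum model of toluene at B3LYP-D3(BJ)/def2-SVP, in electronic energy, lowers the barrier, counted from the reactant at its lowest located minimum, by 1.1 kcal/mol.

One question remains, that of the standard state. Quoted for the other standard state, the step has a barrier in free energy (harmonic, 1 M) above the reactant at its lowest located minimum at ωB97M-V/def2-TZVP//B3LYP-D3(BJ)/def2-SVP in the gas phase that comes to 32.2 kcal/mol.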